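Study notes: one azide, one alkene, two ways round.

Start with what is drawn. The azide `N#Cc1cccc([N:6]=[N+:2]=[N-:7])c1` carries a benzene ring on N6, and that ring has a cyano group in the meta position. N2 is the central nitrogen with the formal plus charge, and N7 is the terminal nitrogen with the formal minus charge. N7 has only N2 as a neighbour. The alkene `C[C:8](C(=O)C(F)(F)F)=[CH2:5]` has two very different ends. C8 holds a methyl group and a trifluoroacetyl group, while C5 is a bare methylene end with two hydrogens.

The two ends of the azide can meet the two ends of the alkene in two ways. Each way gives a ring of five atoms, made of three nitrogens and two carbons. On the substituted carbon at terminal nitrogen path, `N#Cc1cccc([N:6]=[N+:2]=[N-:7])c1.C[C:8](C(=O)C(F)(F)F)=[CH2:5]>>C[C@@:8]1(C(=O)C(F)(F)F)[N:7]=[N:2][N:6](c2cccc(C#N)c2)[CH2:5]1`, N6-C5 and N7-C8 form. On the substituted carbon at substituted nitrogen path, `N#Cc1cccc([N:6]=[N+:2]=[N-:7])c1.C[C:8](C(=O)C(F)(F)F)=[CH2:5]>>C[C@@:8]1(C(=O)C(F)(F)F)[N:6](c2cccc(C#N)c2)[N:2]=[N:7][CH2:5]1`, N6-C8 and N7-C5 form. In both drawings C5-C8 and N2-N6 drop to single bonds. The difference is where the aryl-bearing nitrogen ends up: on the methylene carbon in the first path, on the carbon with the methyl and trifluoroacetyl groups in the second.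

The forecaster reasoned that the trifluoroacetyl group would drain the double bond of electron density and make C5 the electrophilic end. It mistook N7 for the nucleophilic end, which in an azide is the substituted nitrogen, here N6. From that premise, the forecaster reasoned that the contact between N7 and C5 should be the strongest and that the other new bond would trail it. The forecaster judged that this supposed electronic preference should outweigh any trouble between the aryl ring on N6 and C8. On the same mistaken premise, the forecaster thought that the opposite pairing would fight the natural polarization of the two molecules. The forecaster expected that the substituted carbon at substituted nitrogen path would have the lower barrier.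

One convention before any energy: here the level is ωB97M-V/def2-TZVP//B3LYP-D3(BJ)/def2-SVP in the gas phase, energies are told in electronic energy and a barrier is measured from the separated molecules, save where something else is named. On the two barriers, the blind forecast that the substituted carbon at substituted nitrogen path would have the lower barrier does not hold: the barrier in electronic energy above the separated molecules at ωB97M-V/def2-TZVP//B3LYP-D3(BJ)/def2-SVP in the gas phase on the substituted carbon at substituted nitrogen path, 16.8 kcal/mol, and that on the substituted carbon at terminal nitrogen path, 16.5 kcal/mol, are about the same.

Now the saddle points. Both have the reacting atoms in a ring of five atoms, and both are s-trans at the carbonyl group on C8. Start with the two new bonds on the path that joins C8 to the terminal nitrogen: N7-C8 at the transition state of the substituted carbon at terminal nitrogen path, 2.24 Å, is longer than N6-C5, 2.02 Å. Swap the pairing and the contacts change partners: N7-C5 at the transition state of the substituted carbon at substituted nitrogen path, 1.94 Å, is shorter than N6-C8, 2.26 Å.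

How far the bonds have come is a question of bond order, and bond orders are Wiberg bond orders in the IAO basis, at B3LYP-D3(BJ)/def2-SVP. Set side by side, the mean share of their change in bond order that the two forming bonds have made at the transition state of the substituted carbon at substituted nitrogen path, 37%, and that at the transition state of the substituted carbon at terminal nitrogen path, 37%, are about the same. As for the place on the path, the transition state is early in both paths.

Now the gap itself: the barrier in electronic energy above the separated molecules at ωB97M-V/def2-TZVP//B3LYP-D3(BJ)/def2-SVP in the gas phase of the substituted carbon at terminal nitrogen path and that of the substituted carbon at substituted nitrogen path lie 0.3 kcal/mol apart, which counts as about the same. The substituted carbon at terminal nitrogen path and the substituted carbon at substituted nitrogen path lie too close to name a winner.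

What about the balance between the two new bonds on each path? The synchronicity at the transition state of the substituted carbon at substituted nitrogen path, 0.71, is smaller than that at the transition state of the substituted carbon at terminal nitrogen path, 0.86. Bond by bond, at the transition state of the substituted carbon at substituted nitrogen path, N7-C5 is further along than N6-C8.

Then the two ring products. The reaction energy in electronic energy between the separate, relaxed molecules of the two sides at ωB97M-V/def2-TZVP//B3LYP-D3(BJ)/def2-SVP in the gas phase on the substituted carbon at substituted nitrogen path, -26.0 kcal/mol, and that on the substituted carbon at terminal nitrogen path, -26.7 kcal/mol, are about the same.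

A last comparison sets the two paths side by side once more. The barrier in electronic energy above the separated molecules at B3LYP-D3(BJ)/def2-SVP in the gas phase on the substituted carbon at substituted nitrogen path, 9.5 kcal/mol, and that on the substituted carbon at terminal nitrogen path, 10.4 kcal/mol, are about the same.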